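`CN(C)[CH2:7][C:9]#[N:3]`

The bonds to be made and broken, C7-N3 and C7-C9, belong to the reaction `CN(C)[CH2:7][C:9]#[N:3]>>CN(C)[CH2:7][N+:3]#[C-:9]`. A class here gathers steps in which the same bonds change; in this step a carbon-nitrogen bond forms and a carbon-carbon bond breaks; its fellow members are steps that start from one molecule, from two public data sets, recomputed here. For the class it counts which bonds change and which of them share an atom, nothing else in the molecule; no member has more than 10 non-hydrogen atoms. The reactant is dimethylaminoacetonitrile, a neutral molecule with no formal charge on any atom as drawn. Its methylene carbon C7 carries two hydrogens and the dimethylamino group, whose nitrogen holds two methyl groups, and its remaining bond runs to C9. C9 is the carbon of the cyano group, joined by a triple bond to N3. N3 is the terminal atom of the chain and has no substituent beyond that triple bond. C9 bears no hydrogen, and neither does N3. The reacting atoms are these three, with C7 attached at the carbon end of the cyano group. The methylene carbon exchanges its partner within that group: C7-N3 forms and C7-C9 breaks. The product is an isocyanide: C7 now bears N3 in place of C9, N3 carries a formal positive charge, and C9, now the terminal atom, carries a formal negative charge. Electronic energies in the gas phase, barriers from the minimum at the reactant end of the path; both levels on geometries from B3LYP-D3(BJ)/def2-SVP. 44.7 kcal/mol at M06-2X/def2-TZVP, 43.3 kcal/mol at ωB97M-V/def2-TZVP: this step's barrier moves by -1.4 kcal/mol between the two. That move has a median of -0.6 kcal/mol in its class (297 steps computed alike) and runs from -1.4 kcal/mol to +2.3 kcal/mol in eight of ten: this step lies at the lower edge of that span. The class moves by -0.6 kcal/mol in the median, by less than its allowance; on a single step the median may help or not; for a next step computed alike expect the barrier at ωB97M-V/def2-TZVP within 2.9 kcal/mol of its barrier at M06-2X/def2-TZVP plus the class's median: of the steps counted, eight of ten or more bear that out. Taken as it is, this step's barrier at M06-2X/def2-TZVP misses the one at ωB97M-V/def2-TZVP by 1.4 kcal/mol; once the median is added the distance is 0.8 kcal/mol (the sum: 44.1 kcal/mol): within the allowance. This step belongs to the 297 steps counted.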